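Groups as drawn in `COC/[C:4]([C:1](C)=[O:2])=[C:8](\C)[CH3:9]>>COC/[C:4](=[C:1](\C)[OH:2])[C:8](C)=[CH2:9]`: C9 is a methyl carbon on C8, and C8 carries a second methyl group. C8 is double-bonded to C4. C4 bears a methoxymethyl group and the acetyl carbon C1, which holds the carbonyl oxygen O2 and a methyl group of its own. The step drawn here, read from left to right, is a [1,5] sigmatropic shift of hydrogen from a methyl group, cis to the carbonyl group, to the oxygen of an enone or enal, giving a dienol. The heavy atoms C9, C8, C4, C1 and O2 form one open chain that links the carbon losing H9 to the oxygen receiving it. H9 leaves C9 and passes to O2: H9-C9 breaks and H9-O2 forms. C9 has three hydrogens in the reactant, H9 among them, and two in the product. C1-O2 drops to a single bond, and O2 ends as a hydroxyl oxygen on C1. C4-C1 rises to a double bond. C8-C4 drops to a single bond. C9-C8 rises to a double bond, and C9 ends as a methylene end on C8. Every barrier here is an electronic energy at B3LYP-D3(BJ)/def2-SVP; as its zero a barrier has the reactant at its lowest located minimum; nothing was optimised in a solvent model: the gas-phase geometries are kept, and the energy in such a model is computed on them as they are. In the gas phase this step's barrier is 26.4 kcal/mol; in a conductor-like polarizable continuum model of acetonitrile it is 27.7 kcal/mol: the change of medium shifts the barrier by +1.3 kcal/mol. Across the 169 steps counted in this class, the same change of medium shifts the barrier by +1.1 kcal/mol in the median, and by +0.7 kcal/mol to +1.5 kcal/mol in eight of ten; this step belongs to those counted and lies within that span. Should a further step of the class come up, its barrier in the gas phase plus 1.1 kcal/mol stands for the one in the conductor-like model of acetonitrile; the margin on that is 0.4 kcal/mol (so far does the span reach from its median); the margin is on the shift alone, not on how true the continuum model is. With this step's own numbers the rule reads 26.4 kcal/mol plus 1.1 kcal/mol, or 27.5 kcal/mol, while the conductor-like model of acetonitrile gives 27.7 kcal/mol, so that 0.2 kcal/mol lies between the two, inside the margin; had nothing been added, 1.3 kcal/mol would lie between the two.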